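`[CH2:5]=[N+:3]=[N-:1].CC(C)[C:6]#[CH:7]>>CC(C)[C:6]1=[CH:7][CH2:5][N:3]=[N:1]1` and `[CH2:5]=[N+:3]=[N-:1].CCO[C:6]#[CH:7]>>CCO[C:6]1=[CH:7][CH2:5][N:3]=[N:1]1`.

The pair shown is made of two reactions of a single class: from left to right as drawn, a 1,3-dipolar cycloaddition of a diazo compound to an alkyne each time.

One swap separates the two structures: the group on C6 is isopropyl in the isopropyl member and ethoxy in the ethoxy member. The rest applies to both members. Left-hand side: two separate molecules. One is the diazo compound, a chain C5, N3, N1 with a formal positive charge on N3 and a formal negative charge on N1. The other is a terminal alkyne, C6 triple-bonded to C7, with a hydrogen on C7. Right-hand side: one molecule, a five-membered ring running C6, C7, C5, N3, N1 and back to C6, with no formal charges. New bonds: C5-C7 and N1-C6. C5-N3 drops to a single bond. The C7-C6 triple bond is gone, and a double bond joins those two atoms on the right-hand side. The changed group sits directly on C6 on each side, on an atom whose bonds change. The isopropyl member attaches it through its central carbon, the ethoxy member through its oxygen.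

Two reaction energies within 1.0 kcal/mol of each other are too close to call; otherwise the more negative one is named as the lower; for both members the reaction energy is taken between the separate, relaxed molecules of the two sides, right-hand side less left-hand side; reactants and products keep their gas-phase structures, and the solvent model is applied to these in a single-point calculation; the level B3LYP-D3(BJ)/def2-SVP and electronic energy are common to the four reaction energies.

In the gas phase, -56.1 kcal/mol is computed as the reaction energy of the isopropyl member, -64.1 kcal/mol as that of the ethoxy member: the ethoxy member is lower in reaction energy by 8.0 kcal/mol.

Taken in a conductor-like polarizable continuum model of toluene, the reaction energy is -56.5 kcal/mol in the isopropyl member's case and -63.8 kcal/mol in the ethoxy member's: the ethoxy member is lower in reaction energy by 7.3 kcal/mol.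

Subtracting the isopropyl member's reaction energy from the ethoxy member's gives the energy of a formal exchange: the ethoxy member's reaction forwards, the isopropyl member's backwards.

From the gas phase to the conductor-like model of toluene, -0.4 kcal/mol is the shift of the isopropyl member's reaction energy and +0.3 kcal/mol that of the ethoxy member's; with its sign, the difference is -8.0 kcal/mol before and -7.3 kcal/mol after the change, 0.7 kcal/mol apart.

For 329 pairs from 315 reactions of the class, a reaction energy shifts by 0.5 kcal/mol in the median, a difference by 0.3 kcal/mol (sizes only); eight in ten differences change by 0.8 kcal/mol at most; a lower member is named in the gas phase in 261 pairs; in the conductor-like model of toluene that member stays lower in 241, gives way in none, and the call is too close in 20; this pair was itself counted.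

Given a further pair from this class, the difference in the conductor-like model of toluene can be put equal to the one in the gas phase, a rule that is off by 0.8 kcal/mol or less eight times out of ten; the ranking is kept in 241 of 261 ranked pairs; for a single reaction energy the median shift is 0.5 kcal/mol, above the difference's 0.3 kcal/mol yet under two times that; the accuracy of the continuum model is not what these counts test.

Carried over unchanged, this pair's difference would be off by 0.7 kcal/mol, within the 0.8 kcal/mol allowed; and the ethoxy member keeps the lower reaction energy from the gas phase to the conductor-like model of toluene.

How often such an estimate holds was counted on some computed cases of the class; for further cases it may hold less often.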